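Here is the reaction on the board: `C/[N+:7]([CH2-:8])=[CH:1]/C#N.CO[CH:4]=[CH2:9]>>CO[C@H:4]1[CH2:8][N:7](C)[C@H:1](C#N)[CH2:9]1`. As drawn, from left to right, this step is a 1,3-dipolar cycloaddition of an azomethine ylide to an alkene. Which bonds have to be made, and which broken? C1-C9 and C8-C4 form. Nothing breaks outright, and C9-C4 drops to a single bond. Now look at the ylide. N7 carries the formal positive charge and a methyl group; it is double-bonded to C1 and single-bonded to C8, and C8 carries the formal negative charge. What sits on those two carbons? C1 has one hydrogen and the cyano group, and C8 has two hydrogens. And on the alkene? C4 has one hydrogen and the methoxy group, and C9 has two hydrogens. In the product, N7 is neutral, with three single bonds, and stands in a saturated ring of five atoms. You will see that C1 and C4 are stereocentres there, each drawn with a defined configuration. The transition state of this step has the endo shape, with the methoxy group as the reference. One level serves throughout, B3LYP-D3(BJ)/def2-SVP, and the energies are electronic; every structure stays as optimised in the gas phase; a solvent model changes the energy alone; barriers are heights above the separated molecules. The barrier of this step is 3.8 kcal/mol in the gas phase, 6.9 kcal/mol in a conductor-like polarizable continuum model of acetonitrile; that makes a shift of +3.1 kcal/mol. In the class as counted, 112 steps, the barrier shifts by a median of +2.4 kcal/mol, in eight of ten steps by +1.7 kcal/mol to +3.5 kcal/mol; this step is one of the counted; it lies within that span. If a further step of this class is in question, its barrier in the gas phase plus 2.4 kcal/mol stands for the one in the conductor-like model of acetonitrile, plus or minus 1.1 kcal/mol, the span's greatest distance from the median; no error of a continuum model is in that margin, only the spread of the shift. With this step's own numbers the rule reads 3.8 kcal/mol plus 2.4 kcal/mol, or 6.2 kcal/mol, while the conductor-like model of acetonitrile gives 6.9 kcal/mol, so that 0.7 kcal/mol lies between the two, inside the margin; had nothing been added, 3.1 kcal/mol would lie between the two.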